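Let us begin with what all four paths share. On the board stand the same two molecules, the diene `Cl/[CH:4]=[CH:3]/[CH:9]=[CH2:6]` and the acetyl-bearing alkene `CC(=O)/[CH:1]=[CH:2]/Cl`. In the diene, C4 carries a chlorine and C6 is the methylene end; in the alkene, C1 carries the acetyl group and C2 carries a chlorine. Whichever way the two meet, each diene end, C4 and C6, takes up one new bond to C1 or C2. The product in every case holds a six-membered carbon ring. Three bonds go the same way on every path: C6-C9 drops to a single bond, C3-C4 drops to a single bond, and C1-C2 drops to a single bond, while C9-C3 rises to a double bond.

The fork lies in which ends pair up. In the meta pairing, C6-C1 forms and C4-C2 forms: `Cl/[CH:4]=[CH:3]/[CH:9]=[CH2:6].CC(=O)/[CH:1]=[CH:2]/Cl>>CC(=O)[C@H:1]1[CH2:6][CH:9]=[CH:3][C@@H:4](Cl)[C@@H:2]1Cl`. In the ortho pairing, C6-C2 forms and C4-C1 forms: `Cl/[CH:4]=[CH:3]/[CH:9]=[CH2:6].CC(=O)/[CH:1]=[CH:2]/Cl>>CC(=O)[C@H:1]1[C@@H:4](Cl)[CH:3]=[CH:9][CH2:6][C@@H:2]1Cl`. Each pairing then divides by name into an endo path and an exo path, and in all four transition states the acetyl carbonyl group is s-cis to the reacting C1-C2 double bond. That gives us four products to write down: endo meta `CC(=O)[C@H]1CC=C[C@@H](Cl)[C@@H]1Cl`, exo meta `CC(=O)[C@H]1CC=C[C@H](Cl)[C@@H]1Cl`, endo ortho `CC(=O)[C@H]1[C@@H](Cl)C=CC[C@@H]1Cl` and exo ortho `CC(=O)[C@H]1[C@H](Cl)C=CC[C@@H]1Cl`.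

Two conventions go in the corner of the board. Barriers are counted from the separated molecules; unless something else is named they are given in electronic energy, in the gas phase, at ωB97M-V/def2-TZVP//B3LYP-D3(BJ)/def2-SVP. By bond order is meant the Wiberg bond order in the IAO basis, at B3LYP-D3(BJ)/def2-SVP.

So what is open? Does the pairing of the ends matter to the barrier? Does endo against exo matter? And inside each transition state, how far has each new bond come?

We take the endo meta path. Of its two new bonds, C6-C1 has covered 32% of the way to its product bond order at the transition state of the endo meta path, and C4-C2 has covered 39% of the way to its product bond order. As for the pair, the two forming bonds have made 36% of their change in bond order on average. This transition state has a 17.7 kcal/mol barrier in electronic energy above the separated molecules at ωB97M-V/def2-TZVP//B3LYP-D3(BJ)/def2-SVP in the gas phase on the endo meta path.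

The exo meta path gives us the same two bonds to watch. Here C6-C1 has covered 33% of the way to its product bond order at the transition state of the exo meta path, and C4-C2 has covered 39% of the way to its product bond order. As for the pair, the two forming bonds have made 36% of their change in bond order on average. We write down a 17.6 kcal/mol barrier in electronic energy above the separated molecules at ωB97M-V/def2-TZVP//B3LYP-D3(BJ)/def2-SVP in the gas phase on the exo meta path.

Now the ortho pairing, with C6-C2 and C4-C1 as the bonds to watch. Taking endo, C6-C2 has covered 46% of the way to its product bond order at the transition state of the endo ortho path, and C4-C1 has covered 24% of the way to its product bond order. For the two bonds as a pair, the two forming bonds have made 35% of their change in bond order on average. Its transition state has a 16.6 kcal/mol barrier in electronic energy above the separated molecules at ωB97M-V/def2-TZVP//B3LYP-D3(BJ)/def2-SVP in the gas phase on the endo ortho path.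

The exo partner comes next at the board. There C6-C2 has covered 44% of the way to its product bond order at the transition state of the exo ortho path, and C4-C1 has covered 26% of the way to its product bond order. For the two bonds as a pair, the two forming bonds have made 35% of their change in bond order on average. The calculation arrives at a 17.1 kcal/mol barrier in electronic energy above the separated molecules at ωB97M-V/def2-TZVP//B3LYP-D3(BJ)/def2-SVP in the gas phase on the exo ortho path.

With four barriers on the board, we set them side by side. Within the meta pairing, the barrier in electronic energy above the separated molecules at ωB97M-V/def2-TZVP//B3LYP-D3(BJ)/def2-SVP in the gas phase on the endo meta path, 17.7 kcal/mol, and that on the exo meta path, 17.6 kcal/mol, are about the same. Across the two pairings, the barrier in electronic energy above the separated molecules at ωB97M-V/def2-TZVP//B3LYP-D3(BJ)/def2-SVP in the gas phase on the endo meta path, 17.7 kcal/mol, is higher than that on the endo ortho path, 16.6 kcal/mol. Across the pairings again, the barrier in electronic energy above the separated molecules at ωB97M-V/def2-TZVP//B3LYP-D3(BJ)/def2-SVP in the gas phase of the exo meta path lies 1.1 kcal/mol above that of the endo ortho path. The whole set spans a range of 1.1 kcal/mol between the lowest and the highest value of the barrier in electronic energy above the separated molecules at ωB97M-V/def2-TZVP//B3LYP-D3(BJ)/def2-SVP in the gas phase in the series. Within the ortho pairing, the barrier in electronic energy above the separated molecules at ωB97M-V/def2-TZVP//B3LYP-D3(BJ)/def2-SVP in the gas phase of the endo ortho path and that of the exo ortho path lie 0.5 kcal/mol apart, which counts as about the same. The endo ortho path and the exo ortho path lie too close to name a winner.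

What of the transition states themselves? Where along the path do they stand? The transition state is early in all four paths. How evenly do the two new bonds form on each path? In rising order of the synchronicity at the transition state: the endo ortho path, 0.69; the exo ortho path, 0.75; the endo meta path, 0.91, and the exo meta path, 0.91, about the same. And which new bond stands further along in the ortho pair? At the transition state of the endo ortho path, C4-C1 is less advanced than C6-C2, and C6-C2 is further along than C4-C1 at the transition state of the exo ortho path.

Now the far side of each path, the four products. In rising order of the reaction energy in electronic energy between the separate, relaxed molecules of the two sides at ωB97M-V/def2-TZVP//B3LYP-D3(BJ)/def2-SVP in the gas phase: the exo ortho path, -49.3 kcal/mol; the exo meta path, -47.1 kcal/mol, and the endo ortho path, -46.6 kcal/mol, and the endo meta path, -46.5 kcal/mol, about the same.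

Two entries remain for the ortho pair, from the functional that gave us the geometries. On the board goes an 8.9 kcal/mol barrier in electronic energy above the separated molecules at B3LYP-D3(BJ)/def2-SVP in the gas phase on the endo ortho path. Beside it goes a 9.5 kcal/mol barrier in electronic energy above the separated molecules at B3LYP-D3(BJ)/def2-SVP in the gas phase on the exo ortho path.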